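I have a ring diene carrying an ethyl group and a small dienophile carrying a carbamoyl group: in how many ways can the two join, and what tells those ways apart?

Every path starts from the same two molecules, and what differs is how they line up. The diene is `CC[C:2]1=[CH:7][CH:8]=[CH:5]C1` and the dienophile is `NC(=O)[CH:1]=[CH2:3]`. In the diene, C2 bears the ethyl group, and C2-C7 and C8-C5 are drawn double. In the dienophile, C1 bears the carbamoyl group and C3 is the methylene end.

Two new bonds have to form, and there are two ways to pair the ends. The meta pairing joins C2 to C3 and C5 to C1, as in `CC[C:2]1=[CH:7][CH:8]=[CH:5]C1.NC(=O)[CH:1]=[CH2:3]>>CC[C@:2]12C[C@H:5]([CH:8]=[CH:7]1)[C@@H:1](C(N)=O)[CH2:3]2`. The ortho pairing joins C2 to C1 and C5 to C3, as in `CC[C:2]1=[CH:7][CH:8]=[CH:5]C1.NC(=O)[CH:1]=[CH2:3]>>CC[C@:2]12C[C@H:5]([CH:8]=[CH:7]1)[CH2:3][C@@H:1]2C(N)=O`. Each pairing comes in two forms, with the same bonds and a different name: endo, where the carbamoyl group points towards the diene's two inner carbons, and exo, where it points away from them. That gives four paths: exo meta, endo meta, endo ortho and exo ortho. On each of them the reacting atoms form a ring of six atoms at the transition state. On every path C7-C8 rises to a double bond, and C2-C7 and C8-C5 each drop to a single bond, as does the old double bond of the dienophile.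

Before we follow them, one convention: by bond order is meant the Wiberg bond order in the IAO basis, at B3LYP-D3(BJ)/def2-SVP. Three questions are now open. How long are the new bonds at each transition state, and how far has each come? How high is each barrier? And do any of the paths stand apart from the others?

Begin with the meta pairing in its exo form. In the optimised structure, C2-C3 at the transition state of the exo meta path, 2.13 Å, is shorter than C5-C1, 2.32 Å. Here C2-C3 stands at 44% of its change in bond order at the transition state of the exo meta path, and C5-C1 stands at 33% of its change in bond order. Turning to the endo form, C2-C3 at the transition state of the endo meta path, 2.12 Å, is shorter than C5-C1, 2.33 Å. On this path C2-C3 stands at 44% of its change in bond order at the transition state of the endo meta path, and C5-C1 stands at 32% of its change in bond order.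

Now the ortho pairing, where the new bonds are C2-C1 and C5-C3. The endo form has lengths of 2.42 Å for C2-C1 and 2.08 Å for C5-C3 at the transition state of the endo ortho path. Here C2-C1 stands at 28% of its change in bond order, and C5-C3 stands at 46% of its change in bond order. The exo form has lengths of 2.45 Å for C2-C1 and 2.06 Å for C5-C3 at the transition state of the exo ortho path. On this path C2-C1 stands at 29% of its change in bond order, and C5-C3 stands at 47% of its change in bond order.

With the four geometries in hand, we can ask how high each barrier stands. Unless the sentence names something else, read every energy as electronic energy at ωB97M-V/def2-TZVP on geometries from B3LYP-D3(BJ)/def2-SVP in the gas phase and every barrier as measured from the separated molecules. In the order we have just walked, the calculation arrives at a barrier on the exo meta path of 13.0 kcal/mol in electronic energy above the separated molecules at ωB97M-V/def2-TZVP//B3LYP-D3(BJ)/def2-SVP in the gas phase. Next comes a barrier on the endo meta path of 13.3 kcal/mol in electronic energy above the separated molecules at ωB97M-V/def2-TZVP//B3LYP-D3(BJ)/def2-SVP in the gas phase. Then comes a barrier on the endo ortho path of 12.2 kcal/mol in electronic energy above the separated molecules at ωB97M-V/def2-TZVP//B3LYP-D3(BJ)/def2-SVP in the gas phase. The fourth path has a barrier on the exo ortho path of 12.2 kcal/mol in electronic energy above the separated molecules at ωB97M-V/def2-TZVP//B3LYP-D3(BJ)/def2-SVP in the gas phase. The series shows a range of 1.1 kcal/mol between the lowest and the highest value of the barrier in electronic energy above the separated molecules at ωB97M-V/def2-TZVP//B3LYP-D3(BJ)/def2-SVP in the gas phase in the series.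

What about the two ortho paths side by side? The barrier in electronic energy above the separated molecules at ωB97M-V/def2-TZVP//B3LYP-D3(BJ)/def2-SVP in the gas phase of the endo ortho path and that of the exo ortho path lie 0.0 kcal/mol apart, which counts as about the same. The exo ortho path and the endo ortho path lie too close to name a winner.

Next, one ortho path beside the endo meta path: the barrier in electronic energy above the separated molecules at ωB97M-V/def2-TZVP//B3LYP-D3(BJ)/def2-SVP in the gas phase on the exo ortho path, 12.2 kcal/mol, is lower than that on the endo meta path, 13.3 kcal/mol. Now the exo meta path, beside one ortho path and then beside the other. The barrier in electronic energy above the separated molecules at ωB97M-V/def2-TZVP//B3LYP-D3(BJ)/def2-SVP in the gas phase on the exo ortho path, 12.2 kcal/mol, and that on the exo meta path, 13.0 kcal/mol, are about the same. The barrier in electronic energy above the separated molecules at ωB97M-V/def2-TZVP//B3LYP-D3(BJ)/def2-SVP in the gas phase on the exo meta path, 13.0 kcal/mol, and that on the endo ortho path, 12.2 kcal/mol, are about the same.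

What sets the transition states apart? Look again at the two new bonds of the ortho pairing, and ask which has come further. C5-C3 is further along than C2-C1 at the transition state of the endo ortho path. Likewise, at the transition state of the exo ortho path, C5-C3 is further along than C2-C1.

Where do the four transition states stand along their paths? The transition state is early in all four paths.

And the products? In rising order of the reaction energy in electronic energy between the separate, relaxed molecules of the two sides at ωB97M-V/def2-TZVP//B3LYP-D3(BJ)/def2-SVP in the gas phase: the exo meta path, -30.6 kcal/mol, and the exo ortho path, -30.3 kcal/mol, and the endo ortho path, -30.0 kcal/mol, and the endo meta path, -29.9 kcal/mol, about the same.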